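The forecaster saw the two drawn structures, the list of changing bonds, the level of theory and the medium, and it saw no number of the calculation. The reactant is `C[C:8](=[C:5]=O)[C:9]1(C)N[CH2:7]1` and the product is `C[C:8]1=[C:9](C)N[CH2:7][C:5]1=O`. In the reactant, C9 and C7 are two members of a three-membered ring whose third member is nitrogen. C9 also carries a methyl group and is bonded to C8. C8 carries the other methyl group and is drawn with a double bond to C5, which in turn is doubly bonded to oxygen. In the product, C7, C5, C8, C9 and the nitrogen make up a five-membered ring. Between the two drawings C7-C9 breaks and C7-C5 forms. C5-C8 drops to a single bond, and C9-C8 rises to a double bond. The four reacting atoms C7, C9, C8 and C5 form a ring of four at the transition state.

The forecaster pictured the methylene carbon sliding as a sigma bond from one terminus to the other while bridging both. It reasoned that the small ring and the cumulated double bonds make the reactant energy-rich, and it reasoned that the product would profit from conjugation of the nitrogen lone pair with the carbonyl group. The step was therefore expected to release much energy. The forecaster thought that the methyl group and the nitrogen next to the departing carbon would support the positive character arising there. It assumed also that the central carbon of the cumulene would welcome the new bond. Against this, the forecaster argued that bending the linear unit to a trigonal one should cost energy, and it argued that the reach from the small ring should add to the barrier. A barrier of middling height was expected on balance. The breaking bond should be stretched in its view, and the forming bond should still be the longer of the two. The forecaster judged that the relief and the conjugation would come only late, so a central transition state was the guess.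

Now the calculation, beginning with the geometry. The saddle point shows lengths of 1.92 Å for C7-C9 and 2.28 Å for C7-C5 at the transition state. For the electronic description, the charges are IAO charges and the bond orders are of Wiberg's kind, in the IAO basis, at B3LYP-D3(BJ)/def2-SVP on the data set's geometries. On the breaking bond the calculation gives a bond order of 0.50 for C7-C9 at the transition state, and on the forming bond a bond order of 0.26 for C7-C5. The two bonds of the carbon chain show a bond order of 1.53 for C5-C8 and a bond order of 1.11 for C9-C8. On how far each has come: C7-C9 has made 48% of its change in bond order, and C7-C5 has made 26% of its change in bond order. As a single figure, on average the two forming and breaking bonds stand at 37% of their change in bond order. The charge analysis finds C7 with a charge of -0.30 e, C5 with a charge of 0.39 e and C9 with a charge of 0.23 e.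

The question of height comes next, and what follows is electronic energy at B3LYP-D3/TZVP in the gas phase wherever nothing else is named, with each barrier counted from the reactant as the data set optimised it on its own. The RGD1 data set reports no path followed from this saddle point at a DFT level; it assigned the saddle point to this reaction with a trained classifier; the energies, at B3LYP-D3/TZVP, are the set's own, and the bond orders and charges are ours, at B3LYP-D3(BJ)/def2-SVP on the set's geometries. The data set lists this step in the opposite direction: the side told here as the reactant is the one that it lists as the product, and the barrier told here is counted from the data set's own energies of the saddle point and of that side. The calculation gives a barrier of 40.5 kcal/mol in electronic energy at B3LYP-D3/TZVP in the gas phase (above the reactant as the data set optimised it on its own). For the balance of the two sides it gives a -44.9 kcal/mol reaction energy in electronic energy at B3LYP-D3/TZVP in the gas phase (between the molecules of the two sides, each as the data set optimised it on its own). The way back has an 85.4 kcal/mol reverse barrier in electronic energy at B3LYP-D3/TZVP in the gas phase (above the product as the data set optimised it on its own).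

The verdicts can be taken item by item. On the breaking bond: the blind forecast of 1.90 Å for C7-C9 at the transition state came out 0.02 Å too short, which counts as a hit. On the forming bond: the forecast of 2.10 Å for C7-C5 came out 0.18 Å too short. On the position of the saddle point: the blind forecast that the transition state would be central does not hold: the transition state is early. On the height: the blind forecast of 23.0 kcal/mol for the barrier in electronic energy at B3LYP-D3/TZVP in the gas phase (above the reactant as the data set optimised it on its own) came out 17.5 kcal/mol too low.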